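What stands on the reacting atoms of `C1COC(/[CH:9]=[CH:8]/[O:1][CH2:3][CH:4]=[CH2:6])O1`? O1 links an allyl group (C3, C4, C6) to a vinyl group (C8, C9), and C9 carries a five-membered acetal ring with two oxygen atoms. The allyl side bears hydrogen alone. For `C1COC([C@@H:9]([CH2:6][CH:4]=[CH2:3])[CH:8]=[O:1])O1` to arise, C9-C6 forms and O1-C3 breaks. C8-O1 rises to a double bond and C3-C4 rises to a double bond. C9-C8 drops to a single bond and C4-C6 drops to a single bond. At the transition state the reacting atoms form a ring of six atoms, a chair.

How high would one put the climb from the structures alone? The forecaster reasoned that the acetal group on C9 should push the barrier a little beyond that of a bare allyl vinyl ether. It reasoned that this group would offer no strong electronic help to the transition state. The forecaster thought that lone-pair donation into the vinyl part would steady the reactant somewhat. No help was expected from the unsubstituted allyl side. For the reaction energy, the forecaster argued that gaining a carbonyl group and a carbon-carbon single bond should pay well, and that losing the enol ether's conjugation would take a little back.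

Before any number, what must be fixed? The convention: energies are given in electronic energy at ωB97M-V/def2-TZVP//B3LYP-D3(BJ)/def2-SVP in the gas phase, unless something else is named, and a barrier is counted from the reactant at its lowest located minimum. The saddle point then shows a barrier in electronic energy above the reactant at its lowest located minimum at ωB97M-V/def2-TZVP//B3LYP-D3(BJ)/def2-SVP in the gas phase that comes to 32.9 kcal/mol. On the climb, the blind forecast of 32.0 kcal/mol for the barrier in electronic energy above the reactant at its lowest located minimum at ωB97M-V/def2-TZVP//B3LYP-D3(BJ)/def2-SVP in the gas phase was 0.9 kcal/mol too low, which counts as a hit. The two sides are separated by a reaction energy in electronic energy between the separate, relaxed molecules of the two sides at ωB97M-V/def2-TZVP//B3LYP-D3(BJ)/def2-SVP in the gas phase that comes to -17.2 kcal/mol. The blind forecast of -19.0 kcal/mol for the reaction energy in electronic energy between the separate, relaxed molecules of the two sides at ωB97M-V/def2-TZVP//B3LYP-D3(BJ)/def2-SVP in the gas phase was 1.8 kcal/mol too low, which counts as a hit.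

Which kind of energy is meant? With vibrations counted, going from electronic energy to electronic energy with zero-point energy at B3LYP-D3(BJ)/def2-SVP in the gas phase lowers the barrier, counted from the reactant at its lowest located minimum, by 1.3 kcal/mol. One step on, going from electronic energy to enthalpy at B3LYP-D3(BJ)/def2-SVP in the gas phase lowers the barrier, counted from the reactant at its lowest located minimum, by 1.8 kcal/mol. The free energy of activation is the free energy of the transition state minus that of the reactant, with thermal and entropic terms included. For it, going from electronic energy to free energy (harmonic, 1 atm) at B3LYP-D3(BJ)/def2-SVP in the gas phase moves the barrier, counted from the reactant at its lowest located minimum, by 0.0 kcal/mol, which counts as about the same.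

What do other levels say on the same geometries? Side by side, on the geometries optimised at B3LYP-D3(BJ)/def2-SVP, the saddle point's and those of the minima on both sides, the barrier in electronic energy above the reactant at its lowest located minimum in the gas phase comes to 27.5 kcal/mol at B3LYP-D3(BJ)/def2-SVP, 29.6 kcal/mol at B3LYP/6-31G(d), 26.6 kcal/mol at B3LYP-D3(BJ)/def2-TZVP, 34.1 kcal/mol at ωB97X-D/def2-SVP and 32.9 kcal/mol at ωB97M-V/def2-TZVP. And a surrounding medium? In the polar case, going from the gas phase to the SMD (solvation model based on density) continuum model of acetonitrile at B3LYP-D3(BJ)/def2-SVP, in electronic energy, lowers the barrier, counted from the reactant at its lowest located minimum, by 1.3 kcal/mol. In the other, going from the gas phase to the SMD (solvation model based on density) continuum model of toluene at B3LYP-D3(BJ)/def2-SVP, in electronic energy, moves the barrier, counted from the reactant at its lowest located minimum, by 0.8 kcal/mol, which counts as about the same. With low modes treated and the standard state changed, the calculation arrives at a barrier in free energy (low modes after Grimme, 1 M) above the reactant at its lowest located minimum at ωB97M-V/def2-TZVP//B3LYP-D3(BJ)/def2-SVP in the gas phase that comes to 32.5 kcal/mol.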